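`FC(F)(F)[C:7]#[N+:1][S-:8].c1csc([CH:5]=[O:9])c1`

C7-C5 and S8-O9 are the two bonds that have to form in `FC(F)(F)[C:7]#[N+:1][S-:8].c1csc([CH:5]=[O:9])c1>>FC(F)(F)[C:7]1=[N:1][S:8][O:9][C@H:5]1c1cccs1`. The step drawn here, read from left to right, is a 1,3-dipolar cycloaddition of a nitrile sulfide to a carbonyl group. This way round is one of two ways in which these two partners could add; calculation alone does not settle which way such partners take in an experiment.

What are the two partners? One is the nitrile sulfide `FC(F)(F)[C:7]#[N+:1][S-:8]`, a chain of C7, N1 and S8 with a trifluoromethyl group on C7. C7 and N1 share a triple bond, N1 bears a formal positive charge and S8 a formal negative one. The other is the aldehyde `[O:9]=[CH:5]c1cccs1`. Its carbonyl carbon C5 carries one hydrogen and a thiophene ring, attached at a ring carbon next to the ring sulfur, and it is double-bonded to O9.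

What stands on the product side? There is one molecule, `FC(F)(F)[C:7]1=[N:1][S:8][O:9][C@H:5]1c1cccs1`, with a five-membered ring of C7, N1, S8, O9 and C5 and no formal charges.

What is gone? No bond breaks outright. C5-O9 drops to a single bond. C7-N1, triple on the left, is drawn double on the right.

What sits at the reacting atoms in the product? C5 bears four different groups: hydrogen, the thiophene ring, O9 and C7. It is a stereocentre, drawn with one configuration. S8 is bonded to N1 and O9 alone.

Electronic energies in the gas phase are used throughout; by reaction energy is meant the difference between the separate, relaxed molecules of the two sides; both levels are run on one set of geometries, from B3LYP-D3(BJ)/def2-SVP. This step's reaction energy is -10.4 kcal/mol at B3LYP/def2-SVP and -18.4 kcal/mol at B3LYP-D3(BJ)/def2-SVP; that is a shift of -8.0 kcal/mol. Within the class, over 63 counted steps, the shift has its median at -7.3 kcal/mol; -9.4 kcal/mol to -5.6 kcal/mol holds eight of ten; this step, not one of those counted, lies inside that span. With a further step of this class in hand, the estimate of the reaction energy at B3LYP-D3(BJ)/def2-SVP is the value at B3LYP/def2-SVP less 7.3 kcal/mol; 2.1 kcal/mol is the margin (how far that span reaches from its median); that margin is on the change of level alone. On this step: -10.4 kcal/mol less 7.3 kcal/mol gives -17.7 kcal/mol; the calculation at B3LYP-D3(BJ)/def2-SVP has -18.4 kcal/mol; the difference, 0.7 kcal/mol, is inside the margin. B3LYP-D3(BJ)/def2-SVP puts this step's reaction energy too high: on the same geometries ωB97M-V/def2-TZVP gives -31.7 kcal/mol.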